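Picture what the forecaster had in front of it: two drawn molecules, the list of bonds that change, the method and the question. What did it lack? Every number of the calculation. Let us name the molecules before anything else: partner A is `N#CC[N:3]=[N+:7]=[N-:4]`, which bears N3, N4 and N7, and partner B is `[CH:5]#[C:8]OC`, which bears C5 and C8. You can read the product off the drawing as well, `CO[c:8]1[cH:5][n:3](CC#N)[n:7][n:4]1`, a five-membered ring. To close that ring, N3-C5 forms and N4-C8 forms. The methoxy group stands on C8, the cyanomethyl group on N3, and C5 carries a hydrogen.

How did the forecaster reason from there? It reasoned that the methoxy group would push electron density toward C5. It thought that the cyano group would pull electrons away from the azide and, mistakenly, that this would make N3 the electrophilic end, which in an azide is the terminal nitrogen, here N4. The forecaster concluded that the main interaction should fall on the pair N3 and C5. So it expected N3-C5 to be the shorter of the two contacts at the transition state, and it expected N4-C8 to be the longer one. On the barrier, the forecaster argued that bending the azide would be costly. It also argued that the match between the two partners should bring the barrier below that of a pair without such groups. On the look of the transition state, the forecaster judged that both contacts would still be long while the azide would already be bent, and it guessed a central saddle point.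

Now turn to the calculation, and begin with geometry. Where does the optimised saddle point put the contact between the substituted nitrogen and the terminal carbon? It has N3-C5 measuring 2.21 Å at the transition state. The forecast of 2.15 Å for N3-C5 is 0.06 Å shorter than the calculated value and counts as a hit. And the other contact, at the carbon that bears the methoxy group? There the structure shows N4-C8 measuring 2.30 Å. On this second distance, the forecast of 2.35 Å for N4-C8 is 0.05 Å longer than the calculated value and counts as a hit.

Lengths tell you where the atoms are; how far has the bonding itself come? A word on definitions is needed here: the bond orders are of Wiberg's kind, in the IAO basis and the charges are IAO charges, at B3LYP-D3(BJ)/def2-SVP. With that settled, N3-C5 has made 21% of its change in bond order at the transition state, and N4-C8 has made 19% of its change in bond order. You may also ask how the two compare along the way: along the path N3-C5 and N4-C8 change together. That brings us to the place of the saddle point on the path: the blind forecast that the transition state would be central does not hold: the saddle point is early.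

What remains is the height of the climb. One convention before the energy: energies are given in electronic energy at ωB97M-V/def2-TZVP//B3LYP-D3(BJ)/def2-SVP in the gas phase, unless something else is named, and a barrier is counted from the complex of the two partners. What does it cost each molecule to reach its shape at the saddle point? As computed, the electronic distortion energy of partner A at B3LYP-D3(BJ)/def2-SVP in the gas phase, 16.6 kcal/mol, is larger than that of partner B, 10.5 kcal/mol. The climb itself comes out as a barrier of 26.7 kcal/mol in electronic energy above the complex of the two partners at ωB97M-V/def2-TZVP//B3LYP-D3(BJ)/def2-SVP in the gas phase. For the height, the blind forecast of 22.0 kcal/mol for the barrier in electronic energy above the complex of the two partners at ωB97M-V/def2-TZVP//B3LYP-D3(BJ)/def2-SVP in the gas phase lies 4.7 kcal/mol under the calculated value.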